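Groups on the reacting atoms, as drawn in `N#C[C:8]1(C#N)[CH2:1][N:2]1c1cc(F)cc(F)c1>>N#C[C-:8](C#N)[N+:2](c1cc(F)cc(F)c1)=[CH2:1]`: C8 carries two cyano groups and no hydrogen. C1 is a methylene carbon with two hydrogens. N2 carries a phenyl ring, joined through its ipso carbon, with one fluorine on each of the two meta positions; the two ortho positions and the para position of that ring hold hydrogen. The reactant is a neutral aziridine, and C8, C1 and N2 make up its three-membered ring. N2 is a ring nitrogen with three single bonds and no formal charge. C8 is a quaternary ring carbon, bonded to N2 on one side and to the methylene C1 on the other, and both cyano groups sit on this one carbon. In this step C8-C1 breaks, and the three-membered ring opens at the bond between the carbon with the cyano groups and the methylene carbon. N2-C1 rises to a double bond, and N2 now bears a formal positive charge. C8 now bears a formal negative charge. The product is an azomethine ylide, an open chain of C1, N2 and C8 with the two opposite charges on neighbouring atoms, neutral overall, with C1 as its methylene end.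

Of this reaction's class 49 reactions are computed by us and summarised on a card (the numbers of one class's reactions, counted together); each is, as drawn, a ring opening of an aziridine to an azomethine ylide; they all start from an aziridine-2,2-dicarbonitrile with an aryl or hetaryl group on nitrogen. The level is ωB97M-V/def2-TZVP//B3LYP-D3(BJ)/def2-SVP in the gas phase, the energies are electronic, and a barrier counts from the minimum at the reactant end of the path. The card's barriers have a median of 32.6 kcal/mol; eight of ten lie between 32.1 kcal/mol and 33.5 kcal/mol. The card's test on itself: each member is left out in turn and given the median of the others; the mean absolute error is 0.6 kcal/mol, and 98% of the estimates lie within two kcal/mol. Left out in its turn, this reaction is given 32.6 kcal/mol. For this reaction the calculation gives a barrier of 33.3 kcal/mol. Held against the range that eight in ten of the card's barriers fill, this barrier lies inside it. The estimate stands 0.7 kcal/mol too low, which is about as large as the 0.6 kcal/mol that the card errs by on the mean. At the saddle point, for C8-C1 the card's middle eight tenths run from 2.00 Å to 2.02 Å, the card's estimate is 2.01 Å, the calculated length 2.02 Å.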